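Note to self: start with what sits on the reacting atoms in `C[C:5](CC1CC1)=[O+:2][BH3-:7]>>C[C@H:5](CC1CC1)[O:2][BH2:7]`. C5 carries a methyl group and a methylene group, and it is double-bonded to O2. That methylene carbon links on to a cyclopropyl group. Counted off the drawing, this ring has three carbons, all of them unlabelled. O2 carries the formal plus charge, and its other neighbour is B7. B7 carries the formal minus charge and holds three hydrogens: H7, the one that moves, and two unnamed ones. The left side is therefore the carbonyl compound bound through its oxygen to the borane, and the two formal charges sit on neighbouring atoms.

The step drawn here, read from left to right, is a hydride shift from boron to carbon in the Lewis adduct of a borane and a carbonyl compound.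

Now the bookkeeping, atom by atom. One bond forms, H7-C5, and one breaks, B7-H7. H7 starts on boron and ends on carbon. B7 and C5 share no bond in either structure; each of them is bonded to O2 on both sides of the arrow, so O2 stands between the two atoms that exchange H7. C5-O2 drops to a single bond. B7-O2 is drawn as a single bond on both sides, so the drawing alone gives it no change to report. The formal charges are gone on the right: O2 and B7 are both drawn neutral there.

Next, the neighbours. C5 goes from three neighbours to four: H7, the methyl group, the methylene group and O2. These four are all different, and the product is drawn with a defined configuration at C5. B7 goes from four neighbours to three: O2 and its two unnamed hydrogens. O2 keeps the same two neighbours, C5 and B7. The methyl group, the methylene link and the cyclopropyl group are drawn the same on both sides, so all the drawn change is confined to the four atoms C5, O2, B7 and H7 and the bonds among them.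

At B3LYP-D3(BJ)/def2-SVP in the gas phase: electronic energies, counted from the minimum at the reactant end of the path; a bond's progress is the share made of its change in Wiberg bond order between the path's two ends.

The barrier comes to 15.8 kcal/mol, the reaction energy to -32.7 kcal/mol.

At the saddle point H7-C5 measures 2.16 Å (bond order 0.04) and B7-H7 measures 1.23 Å (bond order 0.91).

3%: so far, on the mean, the two forming and breaking bonds have come at the saddle point; over 180 steps of the class, computed alike, the median is 11%, and the middle eight tenths run from 4% to 14%: this step lies at the lower edge of that span, within a point of its end.

Up to a reaction energy of -37.6 kcal/mol, their median, these steps make up the more downhill half, with saddle points at a median of 12%; the other half at 9%: 3 points apart, the more downhill half the further along, but step by step the tie is weak (a correlation of -0.23 between reaction energy and progress; short of -0.50): in this class the two halves do not part clearly; this step is of the less downhill half.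

Three classes computed alike, in the order of their median reaction energies, each with that median and with the median of how far the bonds have come at its saddle points: this step's own class, 180 steps: -37.6 kcal/mol, 11%; 202 steps of the kind a 1,3-dipolar cycloaddition of an azimine to an alkene: -29.3 kcal/mol, 39%; 210 steps of the kind an electrocyclic ring opening of a cyclobutene: -9.5 kcal/mol, 45%.

Eight of ten or more of the steps of this step's class keep within 7 points of its median; allow for as much on a next step of the class.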